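Let us begin with what is drawn on the board, `c1ccc(C[N:9]=[N+:4]=[N-:1])cc1` and `FC(F)(F)[C:8]#[CH:3]`. In the azide, N9 carries the methylene of the benzyl group, N4 sits in the middle of the chain and N1 is the bare terminal nitrogen. In the alkyne, C8 bears the trifluoromethyl group and C3 bears only a hydrogen. So the two ends of the azide have different neighbours, and the two carbons of the triple bond have different neighbours too.

Now the fork. Two bonds form in either direction, and the two molecules can meet in two ways. On the substituted carbon at substituted nitrogen path, N9-C8 forms and N1-C3 forms, which gives `FC(F)(F)[c:8]1[cH:3][n:1][n:4][n:9]1Cc1ccccc1`, with the benzyl group and the trifluoromethyl group on neighbouring ring atoms. On the substituted carbon at terminal nitrogen path, N9-C3 forms and N1-C8 forms, which gives `FC(F)(F)c1cn(Cc2ccccc2)nn1`.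

What would one anticipate from the structures alone? The forecaster reasoned that the trifluoromethyl group would pull density out of the triple bond. It reasoned that the filled orbital of the azide would reach into the empty orbital of the alkyne. The forecaster mistook N1 for the nucleophilic end, which in an azide is the substituted nitrogen, N9, and it thought that C3 would be the electrophilic carbon. On that view, an attack of N1 on C3 would push negative charge onto C8, where the fluorinated carbon should stabilise it. The rival pairing would put that charge on the terminal carbon, and the forecaster argued that this should cost energy. The substituted carbon at substituted nitrogen path would also place the trifluoromethyl group beside the nitrogen with the benzyl group. The forecaster judged that the two groups would start to press on each other in the transition state, but it reasoned that the polarization would outweigh this. The forecaster expected that the substituted carbon at substituted nitrogen path would have the lower barrier, and it guessed a figure for the gap.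

The level is ωB97M-V/def2-TZVP//B3LYP-D3(BJ)/def2-SVP in the gas phase, the energies are given in electronic energy and a barrier is counted from the separated molecules, unless something else is named. On the two barriers, the blind forecast that the substituted carbon at substituted nitrogen path would have the lower barrier holds: the barrier in electronic energy above the separated molecules at ωB97M-V/def2-TZVP//B3LYP-D3(BJ)/def2-SVP in the gas phase on the substituted carbon at substituted nitrogen path, 14.5 kcal/mol, is lower than that on the substituted carbon at terminal nitrogen path, 15.7 kcal/mol. The blind forecast of 1.5 kcal/mol for the gap by which the substituted carbon at substituted nitrogen path would lie below the other, both barriers taken in electronic energy above the separated molecules at ωB97M-V/def2-TZVP//B3LYP-D3(BJ)/def2-SVP in the gas phase, came out 0.3 kcal/mol too large, which counts as a hit.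

With these heights on the board, we go back and follow each path to its saddle point. The bond orders are of Wiberg's kind, in the IAO basis and the charges are IAO charges, at B3LYP-D3(BJ)/def2-SVP. The optimised structure for the pairing of N9 with C8 has 2.16 Å for N9-C8 and 2.18 Å for N1-C3 at the transition state of the substituted carbon at substituted nitrogen path. N9-C8 and N1-C3 are about equally far along at the transition state of the substituted carbon at substituted nitrogen path. Turning to the pairing of N9 with C3, we see that N1-C8 at the transition state of the substituted carbon at terminal nitrogen path, 2.25 Å, is longer than N9-C3, 2.13 Å. Even so, N9-C3 and N1-C8 are about equally far along at the transition state of the substituted carbon at terminal nitrogen path. And where do the two saddle points stand along their paths? The transition state is early in both paths.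

Setting the two paths side by side, the substituted carbon at substituted nitrogen path is favoured over the substituted carbon at terminal nitrogen path, of the paths computed. The barrier in electronic energy above the separated molecules at ωB97M-V/def2-TZVP//B3LYP-D3(BJ)/def2-SVP in the gas phase of the substituted carbon at terminal nitrogen path lies 1.2 kcal/mol above that of the substituted carbon at substituted nitrogen path.

Now the charges, atom by atom. On the azide ends, the two paths are about the same in the charge on N9 and the charge on N1, all at the transition state. The alkyne carbons are the atoms to compare next, and here we read a charge of -0.09 e on C8 at the transition state of the substituted carbon at substituted nitrogen path and a charge of -0.17 e on C3. Beside these we write a charge of -0.14 e on C3 at the transition state of the substituted carbon at terminal nitrogen path and a charge of -0.13 e on C8.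

Let us also look at the far end of each path, where the two products stand. There, the reaction energy in electronic energy between the separate, relaxed molecules of the two sides at ωB97M-V/def2-TZVP//B3LYP-D3(BJ)/def2-SVP in the gas phase on the substituted carbon at terminal nitrogen path, -81.2 kcal/mol, is lower than that on the substituted carbon at substituted nitrogen path, -79.6 kcal/mol. One line remains for the board, the same two saddle points at the geometry's own level: the barrier in electronic energy above the separated molecules at B3LYP-D3(BJ)/def2-SVP in the gas phase on the substituted carbon at substituted nitrogen path, 7.8 kcal/mol, is lower than that on the substituted carbon at terminal nitrogen path, 10.6 kcal/mol.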